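Start with what the drawing itself can vouch for: `C/[CH:7]=[CH:6]/[N-:9][N+:3]#[C:4]c1ccc(Br)cc1>>C[C@H:7]1[CH:6]=[N:9][N:3]=[C:4]1c1ccc(Br)cc1`. C7 carries a methyl group and is double-bonded to C6. C6 bears N9, which holds the formal negative charge. Its neighbour N3 holds the formal positive charge and is triple-bonded to C4, and C4 bears a phenyl ring with bromine opposite the point of attachment. The product is drawn with a five-membered ring. The new bond is C4-C7, between the carbon that bears the aryl ring and the carbon that bears the methyl group. C6-C7 drops to a single bond, N9-C6 rises to a double bond, and C4-N3 is drawn triple on the left and double on the right.

As drawn, from left to right, this step is a 1,5-electrocyclisation of an N-vinyl nitrile imine.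

What has to be known next? How high is the saddle point between these two ends, and is that height one number at all once the method or the surroundings are changed? A height means nothing until its terms are fixed, so here they are. Unless the sentence names something else, read every energy as electronic energy at ωB97M-V/def2-TZVP on geometries from B3LYP-D3(BJ)/def2-SVP in the gas phase and every barrier as measured from the reactant at its lowest located minimum.

On those terms, the calculation finds a barrier of 12.5 kcal/mol above the reactant at its lowest located minimum, in electronic energy at ωB97M-V/def2-TZVP//B3LYP-D3(BJ)/def2-SVP in the gas phase. Is that figure tied to the method? The geometries can stay put while the level changes, and then the barrier in electronic energy above the reactant at its lowest located minimum in the gas phase, always with the saddle point and the minima on both sides as optimised at B3LYP-D3(BJ)/def2-SVP, comes to 17.1 kcal/mol at B3LYP-D3(BJ)/def2-SVP, 16.4 kcal/mol at B3LYP/6-31G(d), 15.7 kcal/mol at B3LYP-D3(BJ)/def2-TZVP and 12.5 kcal/mol at ωB97M-V/def2-TZVP.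

A careful reader now wants each level set against the one that produced the geometries. In the first comparison, going from B3LYP-D3(BJ)/def2-SVP to B3LYP/6-31G(d)//B3LYP-D3(BJ)/def2-SVP, in electronic energy in the gas phase, moves the barrier, counted from the reactant at its lowest located minimum, by 0.7 kcal/mol: the two values count as about the same. In the second, going from B3LYP-D3(BJ)/def2-SVP to B3LYP-D3(BJ)/def2-TZVP//B3LYP-D3(BJ)/def2-SVP, in electronic energy in the gas phase, lowers the barrier, counted from the reactant at its lowest located minimum, by 1.4 kcal/mol.

What about the surroundings, left out so far? Four continuum settings remain to check. Here, going from the gas phase to a conductor-like polarizable continuum model of acetonitrile at B3LYP-D3(BJ)/def2-SVP, in electronic energy, lowers the barrier, counted from the reactant at its lowest located minimum, by 1.1 kcal/mol. With the other model of that solvent, going from the gas phase to the SMD (solvation model based on density) continuum model of acetonitrile at B3LYP-D3(BJ)/def2-SVP, in electronic energy, moves the barrier, counted from the reactant at its lowest located minimum, by 0.7 kcal/mol: the two values count as about the same. Turning to a second solvent, going from the gas phase to a conductor-like polarizable continuum model of toluene at B3LYP-D3(BJ)/def2-SVP, in electronic energy, moves the barrier, counted from the reactant at its lowest located minimum, by 0.6 kcal/mol: the two values count as about the same. Its other model completes the check: going from the gas phase to the SMD (solvation model based on density) continuum model of toluene at B3LYP-D3(BJ)/def2-SVP, in electronic energy, moves the barrier, counted from the reactant at its lowest located minimum, by 0.1 kcal/mol: the two values count as about the same.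

One question remains: where does the step lead once the ring has closed? The step has a reaction energy that comes to -36.6 kcal/mol between the minima at the two ends of the path, in electronic energy at B3LYP-D3(BJ)/def2-SVP in the gas phase. It also has a reaction energy that comes to -49.8 kcal/mol between the minima at the two ends of the path, in electronic energy at ωB97M-V/def2-TZVP//B3LYP-D3(BJ)/def2-SVP in the gas phase.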